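I begin with the drawing: `CO[c:9]1[cH:2][cH:4]o[cH:1]1.C/[N:8]=[CH:5]/C1OCCO1>>CO[C:9]1=[CH:2][C@H:4]2O[C@@H:1]1[N:8](C)[C@H:5]2C1OCCO1`. The methoxy group sits on C9, and C9 is bonded to C1. The ring oxygen links C1 and C4. C5 carries the dioxolane ring. N8 carries a methyl group. C4-C5 forms. C1-N8 forms. C5-N8 drops to a single bond. C2-C9 rises to a double bond.

As drawn, from left to right, this step is a hetero-Diels-Alder reaction of a diene with a heterodienophile.

What should the climb cost? The forecaster reasoned that the dioxolane ring would give the imine only mild activation. It judged that the methyl group would add no activation. The forecaster argued that the imine would be a poor partner. It also thought the ring of the diene would be reluctant to give up its stabilisation. Those two handicaps were expected to set the height of the barrier.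

What about the balance of the step? The forecaster reasoned that two new single bonds would be paid for with that lost ring stabilisation and the lost carbon-nitrogen pi bond. It expected the bridged skeleton of the product to offer little in return. The forecaster concluded that the step should be mildly downhill.

Now I need energies. What follows is electronic energy at ωB97M-V/def2-TZVP on geometries from B3LYP-D3(BJ)/def2-SVP in the gas phase, with each barrier counted from the separated molecules, wherever nothing else is named. I start with the bare saddle point, which stands at a barrier that comes to 24.2 kcal/mol in electronic energy above the separated molecules at ωB97M-V/def2-TZVP//B3LYP-D3(BJ)/def2-SVP in the gas phase. The blind forecast of 27.0 kcal/mol for the barrier in electronic energy above the separated molecules at ωB97M-V/def2-TZVP//B3LYP-D3(BJ)/def2-SVP in the gas phase was 2.8 kcal/mol too high.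

I commit to that reference and change the kind of energy one term at a time. Zero-point energy comes in with a barrier that comes to 26.0 kcal/mol in electronic energy with zero-point energy above the separated molecules at ωB97M-V/def2-TZVP//B3LYP-D3(BJ)/def2-SVP in the gas phase. Enthalpy brings a barrier that comes to 25.1 kcal/mol in enthalpy above the separated molecules at ωB97M-V/def2-TZVP//B3LYP-D3(BJ)/def2-SVP in the gas phase. The step to free energy gives a barrier that comes to 40.7 kcal/mol in free energy (harmonic, 1 atm) above the separated molecules at ωB97M-V/def2-TZVP//B3LYP-D3(BJ)/def2-SVP in the gas phase. At B3LYP-D3(BJ)/def2-SVP in the gas phase, free energy (harmonic, 1 atm) in place of electronic energy raises the barrier, counted from the separated molecules, by 16.5 kcal/mol. The treatment of the low modes comes next, with a barrier that comes to 40.7 kcal/mol in free energy (low modes after Grimme, 1 atm) above the separated molecules at ωB97M-V/def2-TZVP//B3LYP-D3(BJ)/def2-SVP in the gas phase. A standard state fixes the concentration at which each dissolved molecule is counted in a free energy. Changing it gives a barrier that comes to 38.8 kcal/mol in free energy (low modes after Grimme, 1 M) above the separated molecules at ωB97M-V/def2-TZVP//B3LYP-D3(BJ)/def2-SVP in the gas phase.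

Now I move the starting point. The two partners can sit together in a complex, and from there I read a barrier that comes to 26.8 kcal/mol in electronic energy above the complex of the two partners at ωB97M-V/def2-TZVP//B3LYP-D3(BJ)/def2-SVP in the gas phase. The same zero in free energy gives a barrier that comes to 31.3 kcal/mol in free energy (harmonic, 1 atm) above the complex of the two partners at ωB97M-V/def2-TZVP//B3LYP-D3(BJ)/def2-SVP in the gas phase.

Where does the step lead? I find a reaction energy of -11.1 kcal/mol in electronic energy between the separate, relaxed molecules of the two sides at ωB97M-V/def2-TZVP//B3LYP-D3(BJ)/def2-SVP in the gas phase. The blind forecast of -7.0 kcal/mol for the reaction energy in electronic energy between the separate, relaxed molecules of the two sides at ωB97M-V/def2-TZVP//B3LYP-D3(BJ)/def2-SVP in the gas phase was 4.1 kcal/mol too high. The path itself has a reaction energy of -8.4 kcal/mol in electronic energy between the minima at the two ends of the path at ωB97M-V/def2-TZVP//B3LYP-D3(BJ)/def2-SVP in the gas phase. I close with a reaction energy of -3.0 kcal/mol in electronic energy between the minima at the two ends of the path at B3LYP-D3(BJ)/def2-SVP in the gas phase.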